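Let us begin with what the forecaster had on the board: the structures, the bonds that change, the level of theory, the medium and the question. It had no number from the calculation, neither an energy nor a length nor a bond order.

We write the step across the top of the board: `CC(=O)O/[CH:8]=[CH:6]/[CH:7]=[CH:4]/C.FC(F)C[CH:1]=[O:3]>>CC(=O)O[C@@H:8]1[CH:6]=[CH:7][C@H:4](C)[O:3][C@@H:1]1CC(F)F`. The step drawn here, read from left to right, is a hetero-Diels-Alder reaction of a diene with a heterodienophile. Partner A is `C/[CH:4]=[CH:7]/[CH:6]=[CH:8]/OC(C)=O`, which bears C4, C6, C7 and C8, and partner B is `[O:3]=[CH:1]CC(F)F`, which bears C1 and O3.

Let us read the drawing slowly, atom by atom. In partner A, C8 carries the ester oxygen and C4 carries the methyl group, with C6 and C7 between them. In partner B, C1 is the aldehyde carbon, double-bonded to O3, and it bears a two-carbon chain with two fluorines on its end carbon. Two bonds form, C8-C1 and C4-O3, and the product has a six-membered ring made of C8, C6, C7, C4, O3 and C1. In that ring C6-C7 is a double bond, while C8-C6, C7-C4 and C1-O3 are drawn single.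

Now the forecaster's line of thought, told briefly. The forecaster reasoned, mistakenly, that the oxygen on C8 would make C8 the most nucleophilic end of the diene, when an oxygen donor there in fact favours the far end, C4. It reasoned that C1 would be the electrophilic end of the carbonyl group. The forecaster concluded that C8-C1 should be well formed at the saddle point, while C4-O3 should stay behind. The forecaster expected a distinctly longer C4-O3 than C8-C1 at that point. The forecaster judged that a plain aldehyde with no Lewis acid would be a poor dienophile. It reasoned that giving up the carbonyl pi bond should cost energy too, and it expected that to show in the barrier. The forecaster pictured the diene as substantially distorted at the saddle point. It reasoned that the ring closure would be well along, and it concluded that the transition state should be central.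

Let us turn to the calculation and take the path as a whole. Along the path the bonds change in one stage. At the saddle point the reacting atoms form a ring of six atoms, in the endo arrangement.

What does the optimised geometry look like? On the carbon-carbon side of the ring we find C8-C1 at 2.01 Å at the transition state. The forecast of 2.00 Å for C8-C1 came out 0.01 Å too short, which counts as a hit. Across the ring, on the carbon-oxygen side, stands C4-O3 at 2.04 Å; the forecast of 2.50 Å for C4-O3 came out 0.46 Å too long. For scale, the finished ring has C8-C1 at 1.56 Å at the product end of the path and C4-O3 at 1.43 Å.

A word on terms: by bond order is meant the Wiberg bond order in the IAO basis, by charge the IAO charge, at B3LYP-D3(BJ)/def2-SVP. Back at the saddle point, the two new bonds show C8-C1 with a bond order of 0.47 at the transition state and C4-O3 with a bond order of 0.33. The old diene chain carries C8-C6 with a bond order of 1.34, C6-C7 with a bond order of 1.45 and C7-C4 with a bond order of 1.42. The old carbonyl shows C1-O3 with a bond order of 1.41.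

How far along is that, bond by bond? C8-C1 stands at 50% of its change in bond order, and C4-O3 stands at 35% of its change in bond order. On average the two forming bonds stand at 43% of their change in bond order, and the calculation gives a synchronicity of 0.83 at the transition state. The blind forecast that the transition state would be central holds: this is a central transition state.

Let us put the frontier orbitals on the board next. Partner A brings the HOMO of partner A at -6.0 eV at B3LYP-D3(BJ)/def2-SVP and the LUMO of partner A at -1.0 eV at B3LYP-D3(BJ)/def2-SVP. Partner B brings the HOMO of partner B at -7.6 eV at B3LYP-D3(BJ)/def2-SVP and the LUMO of partner B at -1.2 eV at B3LYP-D3(BJ)/def2-SVP. The gap from the HOMO of partner A to the LUMO of partner B at B3LYP-D3(BJ)/def2-SVP, 4.7 eV, is smaller than the gap from the HOMO of partner B to the LUMO of partner A at B3LYP-D3(BJ)/def2-SVP, 6.6 eV.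

Which way does the charge travel between the two molecules? Partner A has given up 0.26 e of charge at the transition state, and partner B has taken up 0.26 e of charge at the transition state. On the carbonyl pair we start from 0.26 e on C1 at the reactant end of the path and -0.39 e on O3. At the saddle point we find 0.15 e on C1 at the transition state and -0.48 e on O3.

That leaves the energies, and we fix our terms once more: unless something else is named, barriers are counted from the separated molecules and given in electronic energy, in the gas phase, at ωB97X-D/def2-TZVP//B3LYP-D3(BJ)/def2-SVP. Between the two ends of the step lies a reaction energy of -28.0 kcal/mol at ωB97X-D/def2-TZVP//B3LYP-D3(BJ)/def2-SVP in the gas phase, in electronic energy, between the separate, relaxed molecules of the two sides. The climb to the saddle point comes out as a barrier of 23.1 kcal/mol at ωB97X-D/def2-TZVP//B3LYP-D3(BJ)/def2-SVP in the gas phase, in electronic energy, above the separated molecules. The blind forecast of 25.0 kcal/mol for the barrier in electronic energy above the separated molecules at ωB97X-D/def2-TZVP//B3LYP-D3(BJ)/def2-SVP in the gas phase came out 1.9 kcal/mol too high, which counts as a hit.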